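Groups around the reacting atoms, straight off the drawing: `Fc1ccc([C@H:5]([CH:2]=[CH2:8])[O:9][C:1](C(F)(F)F)=[NH:7])cc1>>Fc1ccc(/[CH:5]=[CH:2]\[CH2:8][NH:7][C:1](C(F)(F)F)=[O:9])cc1`. As drawn, from left to right, this step is a [3,3]-sigmatropic rearrangement of an allylic imidate to an amide (the Overman type).

In the reactant, C5 is a stereocentre. It carries one hydrogen, a benzene ring with fluorine para to C5, the oxygen O9 and a vinyl group, whose inner carbon is C2 and whose methylene end is C8. O9 links C5 to C1. C1 carries the trifluoromethyl group and is double-bonded to N7, which has one hydrogen. N7 and C8 are joined only through the chain C1, O9, C5, C2.

The product is an open-chain trifluoromethyl amide. C1 is its carbonyl carbon, with O9 as the carbonyl oxygen and N7 as the amide nitrogen. N7 sits on the methylene carbon C8, and C8 is joined to the alkene carbon C2. The partner alkene carbon, C5, holds one hydrogen and the fluorinated benzene ring. The alkene is drawn Z, with that ring and C8 on the same side.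

Reading across the arrow, N7-C8 forms and O9-C5 breaks. On the imidate side, C1-O9 rises to a double bond and N7-C1 drops to a single bond. On the carbon side, C5-C2 rises to a double bond and C2-C8 drops to a single bond.

Barriers are heights above the reactant at its lowest located minimum; every structure stays as optimised in the gas phase; a solvent model changes the energy alone; all barriers rest on electronic energies from B3LYP-D3(BJ)/def2-SVP. This step has a barrier of 28.9 kcal/mol in the gas phase and one of 27.7 kcal/mol in a conductor-like polarizable continuum model of acetonitrile: a change of -1.2 kcal/mol. Among the steps counted for the class, 395 in all, eight of ten shifts lie from -3.3 kcal/mol to -0.4 kcal/mol, around a median of -1.9 kcal/mol; this step, itself counted, lies within that span. As for a further step of this class, to get the barrier in the conductor-like model of acetonitrile, take 1.9 kcal/mol off the one in the gas phase, plus or minus 1.5 kcal/mol (so far does the span reach from its median); what the margin covers is the shift's spread among the counted steps, not a model's error; the margin of this class is larger than half of its median shift (1.5 kcal/mol against 1.9 kcal/mol): in eight of ten counted steps the barrier shifts the same way, by -3.3 kcal/mol at one end and -0.4 kcal/mol at the other. This step's barrier by the rule is 28.9 kcal/mol less 1.9 kcal/mol, which is 27.0 kcal/mol; computed in the conductor-like model of acetonitrile, the barrier is 27.7 kcal/mol, and that leaves 0.7 kcal/mol, inside the margin; without the 1.9 kcal/mol of the rule the gap is 1.2 kcal/mol.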